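`COC[N:5]=[N+:1]=[N-:7].COC[CH:3]=[CH2:4]`

Which bonds have to be made, and which altered, when N5 and N7 meet C3 and C4 in `COC[N:5]=[N+:1]=[N-:7].COC[CH:3]=[CH2:4]>>COC[N:5]1[N:1]=[N:7][CH2:4][C@H:3]1COC`?

The step drawn here, read from left to right, is a 1,3-dipolar cycloaddition of an azide to an alkene.

What are the two partners? One is methoxymethyl azide, a chain of three nitrogens in which N5 carries the methoxymethyl group, N1 in the middle carries a formal positive charge and N7 at the end carries a formal negative charge. The other is allyl methyl ether, whose double bond joins C3, which bears a methoxymethyl group, to C4, a terminal methylene.

Which atom meets which? N5-C3 forms, joining the two substituted atoms, and N7-C4 forms, joining the two unsubstituted ends.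

What becomes of the double bonds at these atoms? N5-N1 drops to a single bond, and C3-C4 drops to a single bond.

What stands at the end? The product is a triazoline, a ring of five atoms running N5, N1, N7, C4, C3, with no formal charges. The methoxymethyl groups stand on the neighbouring ring atoms N5 and C3, C4 is a ring methylene, and C3 is a stereocentre, drawn in one configuration.

The structures are the gas-phase ones throughout, and a solvent model is laid on them in single-point calculations; the barriers told here are electronic energies, all at B3LYP-D3(BJ)/def2-SVP; every barrier is taken from the separated molecules.

In the gas phase this step's barrier is 13.0 kcal/mol; in a conductor-like polarizable continuum model of toluene it is 13.6 kcal/mol: a change of +0.6 kcal/mol.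

Across the 759 steps counted in this class, the barrier shifts by a median of +0.9 kcal/mol, in eight of ten steps by +0.4 kcal/mol to +1.6 kcal/mol; this step, itself counted, lies within that span.

If a further step of this class is in question, its barrier in the gas phase plus 0.9 kcal/mol stands for the one in the conductor-like model of toluene, the margin being 0.7 kcal/mol, the farthest that the span runs from its median; that margin is on the change of medium alone; the margin of this class is larger than half of its median shift (0.7 kcal/mol against 0.9 kcal/mol): in eight of ten counted steps the barrier shifts the same way, by +0.4 kcal/mol at one end and +1.6 kcal/mol at the other.

This step's barrier by the rule is 13.0 kcal/mol plus 0.9 kcal/mol, which is 13.9 kcal/mol, beside 13.6 kcal/mol computed in the conductor-like model of toluene; the two lie 0.3 kcal/mol apart, inside the margin; the barrier in the gas phase, left as it is, lies 0.6 kcal/mol from the value computed in the conductor-like model of toluene. With the geometries unchanged, a better level, ωB97M-V/def2-TZVP, gives this step a gas-phase barrier of 20.0 kcal/mol.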